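Bonds to make and break, read off `FC(F)(F)c1cccc(-[c:5]2[n:7][n:3][cH:9][n:10][n:11]2)c1.CO[C:6]#[CH:8]>>CO[C:6]1=[CH:8][C@H:9]2[N:3]=[N:7][C@:5]1(c1cccc(C(F)(F)F)c1)[N:11]=[N:10]2`: C5-C6 and C9-C8 are the two new ones, and none of the drawn connections is lost outright, the other changes being changes of bond order.

As drawn, from left to right, this step is a Diels-Alder reaction of an azine with an alkyne.

The left side holds two molecules. One is a six-membered ring of four nitrogens and two carbons, running C5, N7, N3, C9, N10, N11. C5 carries a phenyl ring with a trifluoromethyl group at its meta position, and C9 carries a hydrogen. The other is methoxyethyne, a terminal alkyne with the methoxy group on C6 and a hydrogen on C8.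

The right side holds one molecule, a bicycle with C5 and C9 as its bridgeheads and three two-atom bridges between them: N7-N3, N11-N10 and C6-C8. The new bond C5-C6 joins the carbon bearing the aryl group to the carbon bearing the methoxy group. The new bond C9-C8 joins the two carbons that carry hydrogen.

Within the old ring, C5-N7, C5-N11, N3-C9 and N10-C9 each drop to a single bond. N7-N3 and N11-N10 each rise to a double bond. C6-C8 drops from a triple to a double bond, and it is the one multiple bond of the alkyne partner.

The two reaction energies told here are taken between the separate, relaxed molecules of the two sides, as the product side's energy less the reactant side's; everything here is at B3LYP-D3(BJ)/def2-SVP in the gas phase, the geometries and harmonic frequencies too; throughout this class two molecules become one; ideal gases, 1 atm for each species, 298.15 K: so the free energies are defined; the entropy term is the step's change of entropy times minus the temperature, and entropy that is lost gives that term a plus sign. This step's reaction energy: -44.1 kcal/mol in electronic energy, -27.4 kcal/mol in free energy; the correction is +16.7 kcal/mol. By itself the entropy term is +14.6 kcal/mol: of two molecules' translation and rotation only one molecule's is left in the product; what is left of the correction, +2.1 kcal/mol, is zero-point energy and thermal enthalpy. Over 30,148 computed steps of every class in which two molecules become one (up to 28 non-hydrogen atoms), the corrections centre on a median of +18.1 kcal/mol, with four in five between +16.0 kcal/mol and +19.8 kcal/mol; a step of an unknown class can go by the rule by the count of molecules: add 18.1 kcal/mol to its electronic reaction energy, with a margin of 2.1 kcal/mol. The margin is too narrow for some kinds of joining, though, whose correction is only about 15 kcal/mol. In this one class 182 steps are counted: median correction +17.7 kcal/mol, four fifths of them between +15.7 kcal/mol and +19.3 kcal/mol; the step told here stands inside that range. The reaction energy in free energy of a further step of this class is estimated as its electronic reaction energy plus 17.7 kcal/mol, the margin being 2.0 kcal/mol (how far that range reaches from its median: at least four in five of the counted steps stay within that margin); a margin here is on the correction alone, not on the reaction energy's own accuracy. Worked on this step, the rule by the count of molecules gives -26.0 kcal/mol; the calculation has -27.4 kcal/mol; the two lie 1.4 kcal/mol apart, inside the count's margin of 2.1 kcal/mol. By the class's median, -44.1 kcal/mol plus 17.7 kcal/mol, the estimate for this step is -26.4 kcal/mol: a gap of 1.0 kcal/mol to the computed -27.4 kcal/mol, inside the class's margin of 2.0 kcal/mol; the nearer estimate is the class's.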